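What are the barrier, the lengths of the two breaking bonds at the transition state and the position of that transition state along the path for `COC(=O)[C@]1(SC)C[C@@H:3]2[CH:8]=[N:2][C@@:9]1(C)[N:1]=[N:5]2>>COC(=O)[C@]1(SC)C[CH:3]=[CH:8][N:2]=[C:9]1C.[N:5]#[N:1]`?

The forecaster could see the structures and the given list of changing bonds, and it could see no number of the calculation. The drawn reactant is bicyclic and holds a six-membered ring with an azo unit and an imine. That ring runs through C9, N1, N5, C3, C8 and N2. C9 carries a methyl group and is bonded to N1, N2 and the ring carbon that bears the ester and methylthio groups. C3 carries one hydrogen and is bonded to N5, C8 and a methylene group. Two bonds break, C9-N1 and N5-C3, and no bond forms. N1 and N5 leave as dinitrogen, their double bond becoming a triple bond. In what remains, C9-N2 rises to a double bond, C3-C8 rises to a double bond and C8-N2 drops to a single bond. The drawn product keeps a six-membered ring. As drawn, from left to right, this step is a retro-Diels-Alder loss of dinitrogen from the bicyclic adduct of an azine and an alkene.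

The forecaster reasoned that the very strong triple bond of dinitrogen would make the step strongly exothermic. The forecaster concluded that the transition state should come early and resemble the reactant. The forecaster judged that the two breaking bonds would differ. The forecaster reasoned that C9-N1 would be the more weakened bond, because its cleavage would give an imine stabilised by the methyl group. The forecaster expected a concerted but asynchronous transition state with C9-N1 stretched further than N5-C3. The forecaster reasoned that the imine next to the azo unit would help the loss of dinitrogen by becoming conjugated. The forecaster expected the quaternary centres and the ester to lower the barrier further.

Begin with the bond at C9. The optimised structures have C9-N1 at 1.53 Å at the reactant end of the path and C9-N1 at 1.81 Å at the transition state. The forecast of 2.25 Å for C9-N1 was 0.44 Å too long.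

The bond at C3 is next. The calculation has N5-C3 at 1.51 Å at the reactant end of the path and N5-C3 at 1.82 Å at the transition state. The forecast of 2.05 Å for N5-C3 was 0.23 Å too long.

The distribution of electrons at the saddle point comes next. Bond orders are Wiberg bond orders in the IAO basis and charges are IAO charges, at B3LYP-D3(BJ)/def2-SVP. The two breaking bonds stand at a bond order of 0.58 for C9-N1 at the transition state and a bond order of 0.59 for N5-C3. The nitrogen pair that leaves has a bond order of 2.32 for N1-N5. In the ring that stays, the saddle point has a bond order of 1.23 for C9-N2, a bond order of 1.23 for C3-C8 and a bond order of 1.60 for C8-N2. On the departing nitrogen atoms, N1 carries -0.11 e on N1 at the reactant end of the path and -0.08 e on N1 at the transition state. Its partner N5 carries -0.09 e on N5 at the reactant end of the path and -0.06 e on N5 at the transition state.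

Progress along each breaking bond can now be read. C9-N1 has made 36% of its change in bond order, and N5-C3 has made 37% of its change in bond order. On average the two breaking bonds stand at 37% of their change in bond order. N5-C3 and C9-N1 are about equally far along at the transition state, and along the path N5-C3 and C9-N1 change together. The path has a single stage. On the position of the saddle point: the blind forecast that the transition state would be early holds: the saddle point is early.

Energy remains. What follows is electronic energy at ωB97M-V/def2-TZVP on geometries from B3LYP-D3(BJ)/def2-SVP in the gas phase wherever nothing else is named, with each barrier counted from the minimum at the reactant end of the path. For the whole step the calculation has a -39.4 kcal/mol reaction energy in electronic energy between the minima at the two ends of the path at ωB97M-V/def2-TZVP//B3LYP-D3(BJ)/def2-SVP in the gas phase. The climb to the saddle point comes out as a barrier of 9.7 kcal/mol in electronic energy above the minimum at the reactant end of the path at ωB97M-V/def2-TZVP//B3LYP-D3(BJ)/def2-SVP in the gas phase. The blind forecast of 22.0 kcal/mol for the barrier in electronic energy above the minimum at the reactant end of the path at ωB97M-V/def2-TZVP//B3LYP-D3(BJ)/def2-SVP in the gas phase was 12.3 kcal/mol too high.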